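I begin with the ring of atoms in which the bonds change, and for that I need the drawing: `c1ccc([N+:7](=[CH2:4])[O-:1])cc1.CC[C:8]#[C:5]C>>CC[C:8]1=[C:5](C)[O:1][N:7](c2ccccc2)[CH2:4]1`. At the saddle point the reacting atoms form a ring of five atoms: O1, N7, C4, C8 and C5. As drawn, from left to right, this step is a 1,3-dipolar cycloaddition of a nitrone to an alkyne.

I read the two sides. N7 carries the phenyl group, O1 and the methylene carbon C4. C8 carries the ethyl group and C5 the methyl group. C4 must bind C8, and O1 must bind C5. Those are two new bonds. C4-N7 drops to a single bond. C8-C5 is drawn triple on the left and double on the right.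

The saddle point and the minima on both sides were optimised at B3LYP-D3(BJ)/def2-SVP. How high is the barrier there? How far does that number differ at other levels on those structures?

Unless something else is named, an energy here is an electronic energy at B3LYP-D3(BJ)/def2-SVP in the gas phase and a barrier is counted from the separated molecules. The calculation starts me with a barrier that comes to 6.5 kcal/mol in electronic energy above the separated molecules at B3LYP-D3(BJ)/def2-SVP in the gas phase. Beside it I note a -53.6 kcal/mol reaction energy in electronic energy between the separate, relaxed molecules of the two sides at B3LYP-D3(BJ)/def2-SVP in the gas phase.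

Now the single points. I keep the basis set and change the functional's form. I write down a barrier that comes to 13.9 kcal/mol in electronic energy above the separated molecules at B3LYP/def2-SVP//B3LYP-D3(BJ)/def2-SVP in the gas phase. With it comes a -46.8 kcal/mol reaction energy in electronic energy between the separate, relaxed molecules of the two sides at B3LYP/def2-SVP//B3LYP-D3(BJ)/def2-SVP in the gas phase. Set against B3LYP-D3(BJ)/def2-SVP, B3LYP/def2-SVP//B3LYP-D3(BJ)/def2-SVP raises the barrier, counted from the separated molecules, by 7.4 kcal/mol; both barriers are in electronic energy in the gas phase.

Next I keep the functional and change the basis set. This single point yields a barrier that comes to 6.0 kcal/mol in electronic energy above the separated molecules at B3LYP-D3(BJ)/6-31G(d)//B3LYP-D3(BJ)/def2-SVP in the gas phase. Its partner is a -53.4 kcal/mol reaction energy in electronic energy between the separate, relaxed molecules of the two sides at B3LYP-D3(BJ)/6-31G(d)//B3LYP-D3(BJ)/def2-SVP in the gas phase. Set against B3LYP-D3(BJ)/def2-SVP, B3LYP-D3(BJ)/6-31G(d)//B3LYP-D3(BJ)/def2-SVP moves the barrier, counted from the separated molecules, by 0.5 kcal/mol: the two values count as about the same; both barriers are in electronic energy in the gas phase.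

I hold that basis set and change the functional. Here I find a barrier that comes to 9.1 kcal/mol in electronic energy above the separated molecules at M06-2X/6-31G(d)//B3LYP-D3(BJ)/def2-SVP in the gas phase. I pair it with a -57.2 kcal/mol reaction energy in electronic energy between the separate, relaxed molecules of the two sides at M06-2X/6-31G(d)//B3LYP-D3(BJ)/def2-SVP in the gas phase. Set against B3LYP-D3(BJ)/def2-SVP, M06-2X/6-31G(d)//B3LYP-D3(BJ)/def2-SVP raises the barrier, counted from the separated molecules, by 2.6 kcal/mol; both barriers are in electronic energy in the gas phase.

Now another functional and another basis set at once. I get a barrier that comes to 9.1 kcal/mol in electronic energy above the separated molecules at PBE0-D3(BJ)/def2-TZVP//B3LYP-D3(BJ)/def2-SVP in the gas phase. Then comes a -54.8 kcal/mol reaction energy in electronic energy between the separate, relaxed molecules of the two sides at PBE0-D3(BJ)/def2-TZVP//B3LYP-D3(BJ)/def2-SVP in the gas phase. Set against B3LYP-D3(BJ)/def2-SVP, PBE0-D3(BJ)/def2-TZVP//B3LYP-D3(BJ)/def2-SVP raises the barrier, counted from the separated molecules, by 2.6 kcal/mol; both barriers are in electronic energy in the gas phase.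

The final level shares its basis set with the level of the geometry. I take down a barrier that comes to 9.6 kcal/mol in electronic energy above the separated molecules at ωB97X-D/def2-SVP//B3LYP-D3(BJ)/def2-SVP in the gas phase. Next to it stands a -59.1 kcal/mol reaction energy in electronic energy between the separate, relaxed molecules of the two sides at ωB97X-D/def2-SVP//B3LYP-D3(BJ)/def2-SVP in the gas phase. Set against B3LYP-D3(BJ)/def2-SVP, ωB97X-D/def2-SVP//B3LYP-D3(BJ)/def2-SVP raises the barrier, counted from the separated molecules, by 3.1 kcal/mol; both barriers are in electronic energy in the gas phase.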